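Two bonds have to be made in `O=[N+]([O-])c1cccc([N:9]=[N+:7]=[N-:5])c1.C[Se][CH:8]=[CH2:4]>>C[Se][C@@H:8]1[N:9](c2cccc([N+](=O)[O-])c2)[N:7]=[N:5][CH2:4]1`: N9-C8 and N5-C4. N9-N7 drops to a single bond, and C8-C4 drops to a single bond. The selenium stays bonded to C8, and the ring bearing the nitro group stays bonded to N9. The new ring holds five atoms: C8, N9, N7, N5 and C4. As drawn, from left to right, this step is a 1,3-dipolar cycloaddition of an azide to an alkene.

How high is the saddle point? Which number do I call its barrier? What becomes of that number when I change the kind of energy, the level or the medium? I need one fixed place to start from. Energies are given in electronic energy at ωB97M-V/def2-TZVP//B3LYP-D3(BJ)/def2-SVP in the gas phase and a barrier is counted from the separated molecules, unless something else is named. My starting number is a barrier of 19.2 kcal/mol at ωB97M-V/def2-TZVP//B3LYP-D3(BJ)/def2-SVP in the gas phase, in electronic energy, above the separated molecules.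

Now I walk through the kinds of energy. With zero-point energy included, I write down a barrier of 20.1 kcal/mol at ωB97M-V/def2-TZVP//B3LYP-D3(BJ)/def2-SVP in the gas phase, in electronic energy with zero-point energy, above the separated molecules. I note the shift as well: the barrier, counted from the separated molecules, moves by 0.9 kcal/mol when electronic energy with zero-point energy takes the place of electronic energy at B3LYP-D3(BJ)/def2-SVP in the gas phase: the two values count as about the same. Enthalpy is next, and here I have a barrier of 19.7 kcal/mol at ωB97M-V/def2-TZVP//B3LYP-D3(BJ)/def2-SVP in the gas phase, in enthalpy, above the separated molecules. Its shift goes beside it: the barrier, counted from the separated molecules, moves by 0.5 kcal/mol when enthalpy takes the place of electronic energy at B3LYP-D3(BJ)/def2-SVP in the gas phase: the two values count as about the same. Free energy comes after that, with a barrier of 32.1 kcal/mol at ωB97M-V/def2-TZVP//B3LYP-D3(BJ)/def2-SVP in the gas phase, in free energy (harmonic, 1 atm), above the separated molecules. This step in the walk is the one to write out: the barrier, counted from the separated molecules, rises by 12.9 kcal/mol when free energy (harmonic, 1 atm) takes the place of electronic energy at B3LYP-D3(BJ)/def2-SVP in the gas phase.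

Now the low modes. Grimme's treatment places the entropy of each vibration between that of a harmonic oscillator and that of a free rotor, the softer the vibration the closer to the rotor, while zero-point energy and enthalpy stay harmonic. With that treatment I get a barrier of 33.8 kcal/mol at ωB97M-V/def2-TZVP//B3LYP-D3(BJ)/def2-SVP in the gas phase, in free energy (low modes after Grimme, 1 atm), above the separated molecules.

The last switch is the standard state. For the harmonic case I take a barrier of 30.2 kcal/mol at ωB97M-V/def2-TZVP//B3LYP-D3(BJ)/def2-SVP in the gas phase, in free energy (harmonic, 1 M), above the separated molecules. For the low modes after Grimme I take a barrier of 31.9 kcal/mol at ωB97M-V/def2-TZVP//B3LYP-D3(BJ)/def2-SVP in the gas phase, in free energy (low modes after Grimme, 1 M), above the separated molecules.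

I go back to electronic energy and change the level. Keeping the structures of the saddle point and of the minima on both sides as B3LYP-D3(BJ)/def2-SVP gave them, the barrier in electronic energy above the separated molecules in the gas phase is 11.9 kcal/mol at B3LYP-D3(BJ)/def2-SVP, 9.8 kcal/mol at B3LYP-D3(BJ)/6-31G(d), 15.1 kcal/mol at PBE0-D3(BJ)/def2-TZVP, 17.2 kcal/mol at ωB97X-D/def2-SVP and 19.2 kcal/mol at ωB97M-V/def2-TZVP. I set each one against the level of the geometry. Set against B3LYP-D3(BJ)/def2-SVP, B3LYP-D3(BJ)/6-31G(d)//B3LYP-D3(BJ)/def2-SVP lowers the barrier, counted from the separated molecules, by 2.1 kcal/mol; both barriers are in electronic energy in the gas phase. Set against B3LYP-D3(BJ)/def2-SVP, PBE0-D3(BJ)/def2-TZVP//B3LYP-D3(BJ)/def2-SVP raises the barrier, counted from the separated molecules, by 3.2 kcal/mol; both barriers are in electronic energy in the gas phase. Set against B3LYP-D3(BJ)/def2-SVP, ωB97X-D/def2-SVP//B3LYP-D3(BJ)/def2-SVP raises the barrier, counted from the separated molecules, by 5.3 kcal/mol; both barriers are in electronic energy in the gas phase.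

Solvent comes last, and I take the two continuum models one solvent at a time. Here, going from the gas phase to a conductor-like polarizable continuum model of acetonitrile at B3LYP-D3(BJ)/def2-SVP, in electronic energy, moves the barrier, counted from the separated molecules, by 0.7 kcal/mol: the two values count as about the same. Next, going from the gas phase to the SMD (solvation model based on density) continuum model of acetonitrile at B3LYP-D3(BJ)/def2-SVP, in electronic energy, lowers the barrier, counted from the separated molecules, by 1.2 kcal/mol. Then, going from the gas phase to a conductor-like polarizable continuum model of toluene at B3LYP-D3(BJ)/def2-SVP, in electronic energy, moves the barrier, counted from the separated molecules, by 0.4 kcal/mol: the two values count as about the same. Finally, going from the gas phase to the SMD (solvation model based on density) continuum model of toluene at B3LYP-D3(BJ)/def2-SVP, in electronic energy, lowers the barrier, counted from the separated molecules, by 1.3 kcal/mol.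

Where does the step lead? The step shows a -22.2 kcal/mol reaction energy at B3LYP-D3(BJ)/def2-SVP in the gas phase, in electronic energy, between the minima at the two ends of the path. It also has a -26.4 kcal/mol reaction energy at ωB97M-V/def2-TZVP//B3LYP-D3(BJ)/def2-SVP in the gas phase, in electronic energy, between the minima at the two ends of the path.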